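A hydrogen handed round a ring while a carbon-carbon bond lets go: that is what the forecaster thought on seeing these structures. I follow that thought with the structures in front of me.

I start from `C=[C:6](O)[CH:8](N)/[CH:5]=[CH:1]\[CH3:2]`. C8 carries the amino group. On one side C8 is joined to C6, the carbon that bears the hydroxyl group and a terminal methylene. On the other side C8 is joined to C5, and C5 is doubly bonded to C1. C1 carries the methyl carbon C2, and H2 is one of the hydrogens on C2. I count round: H2, C2, C1, C5, C8, C6. Six atoms, and the ring closes if H2 reaches C6.

Now the bookkeeping. C6-H2 forms. C2-H2 breaks. C8-C6 breaks. C2-C1 rises to a double bond. C5-C1 drops to a single bond. C8-C5 rises to a double bond. Two fragments come out: `[CH2:2]=[CH:1]/[CH:5]=[CH:8]\N`, which keeps the amino group, and `C=CO`, which keeps the hydroxyl group and now holds H2.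

What did the forecaster make of this? The forecaster pictured all six atoms shifting in one cyclic pass. It reasoned that the amino group on C8 would feed electron density into the departing carbon-carbon bond and would support the new double bond next to it. The forecaster expected C8-C6 to be stretched at the saddle point, with H2 somewhere near the midpoint of its journey. It thought that the hydroxyl group would make C6 a willing acceptor for the hydrogen. The forecaster argued that the conjugation won in the aminodiene should offset the cost of the lost single bond, so the step should not cost much in energy. From that the forecaster concluded that the saddle point would lie in the middle of the path. On the barrier, the forecaster reasoned that a plain hydrocarbon version would be costly because two strong bonds must be partly broken at once. It expected the amino donor and the conjugated product to bring that cost down.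

I commit to that picture and move to the calculation. Geometry comes before energy.

I look at the hydrogen. In the optimised starting structure I find C2-H2 at 1.10 Å at the reactant end of the path. At the saddle point the hydrogen has C2-H2 at 1.50 Å at the transition state. Its new partner is C6, and here the computed structure has C6-H2 at 1.31 Å. The forecast of 1.45 Å for C6-H2 is 0.14 Å longer than the calculated value and counts as a hit.

Next the carbon-carbon bond. It begins with C8-C6 at 1.55 Å at the reactant end of the path. The saddle point shows C8-C6 at 2.08 Å at the transition state. On this distance, the forecast of 2.15 Å for C8-C6 is 0.07 Å longer than the calculated value and counts as a hit.

Lengths are one ruler. I want a second one. A convention needs stating: charges are IAO charges and bond orders are Wiberg bond orders in the IAO basis, at B3LYP-D3(BJ)/def2-SVP. With that settled I go bond by bond. For the hydrogen's new bond, C6-H2 stands at 57% of its change in bond order at the transition state. For its old bond, C2-H2 stands at 61% of its change in bond order. For the carbon-carbon bond, C8-C6 stands at 54% of its change in bond order. Across them, the three forming and breaking bonds have made 57% of their change in bond order on average. I also check the course of the whole path, and along the path the bonds change in one stage. That brings me to where the saddle point lies. The blind forecast that the transition state would be central holds: the saddle point is central.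

I glance at the three bonds of the carbon chain. The calculation assigns a bond order of 1.35 for C2-C1 at the transition state, a bond order of 1.54 for C5-C1 and a bond order of 1.29 for C8-C5.

Energy is what remains. I fix the convention once: energies are given in electronic energy at ωB97M-V/def2-TZVP//B3LYP-D3(BJ)/def2-SVP in the gas phase, unless something else is named, and a barrier is counted from the minimum at the reactant end of the path. How do the two ends of the path compare? The computed answer is a reaction energy of 14.8 kcal/mol in electronic energy between the minima at the two ends of the path at ωB97M-V/def2-TZVP//B3LYP-D3(BJ)/def2-SVP in the gas phase. At this level the step lies further uphill than the forecaster expected. How high is the climb to the six-membered ring of reacting atoms? I arrive at a 71.0 kcal/mol barrier in electronic energy above the minimum at the reactant end of the path at ωB97M-V/def2-TZVP//B3LYP-D3(BJ)/def2-SVP in the gas phase. The blind forecast of 40.0 kcal/mol for the barrier in electronic energy above the minimum at the reactant end of the path at ωB97M-V/def2-TZVP//B3LYP-D3(BJ)/def2-SVP in the gas phase lies 31.0 kcal/mol under the calculated value.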